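`C/[C:3](C(=O)C(F)(F)F)=[S+:4]\[O-:6].C[C:7]#[C:1]Br`

Two bonds have to be made, C3-C1 and O6-C7, in the reaction `C/[C:3](C(=O)C(F)(F)F)=[S+:4]\[O-:6].C[C:7]#[C:1]Br>>C[C@:3]1(C(=O)C(F)(F)F)[S:4][O:6][C:7](C)=[C:1]1Br`. As drawn, from left to right, this step is a 1,3-dipolar cycloaddition of a sulfine (a thiocarbonyl oxide) to an alkyne. This sulfine has two forms, and this step starts from the one with the larger group on carbon across from the oxygen; its barrier and reaction energy count from that form alone.

In the sulfine as drawn, C3 bears a methyl group and a carbonyl group that carries a trifluoromethyl group, and C3 is doubly bonded to S4. S4 holds the formal positive charge, and O6, bonded to S4, holds the formal negative charge. In the alkyne, C1 bears the bromine and C7 bears a methyl group, and the two are joined by a triple bond.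

No bond is drawn as breaking. C3-S4 drops to a single bond, and C1-C7, triple in the alkyne, is a double bond in the drawn ring. S4-O6 is a single bond on both sides of the drawing, and the formal charges on S4 and O6 are absent from the product. The new bonds tie C3 to the bromine-bearing C1 and O6 to the methyl-bearing C7, so the chain C3, S4, O6 closes onto the alkyne carbons as a ring of five atoms. In that ring C3 has four different neighbours: its methyl group, its carbonyl group, S4 and C1. O6 links S4 to C7, and the double bond lies between C7 and C1, with the bromine on C1 and the methyl group on C7.

Here the level is B3LYP-D3(BJ)/def2-SVP in the gas phase, energies are told in electronic energy and a barrier is measured from the complex of the two partners, save where something else is named. The bond orders are of Wiberg's kind, in the IAO basis. The path has a single stage.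

Where does the transition state lie? The transition state lies at 35% of the stretch of the path in which the bonds change. Judged by how far the bond changes have come at the transition state, 28% on average (under 40% early, over 60% late), the transition state is early; the per cent of the stretch says where it lies on the way, which is another measure.

How high does the path stand at that transition state? The calculation gives a barrier of 23.3 kcal/mol in electronic energy above the complex of the two partners at B3LYP-D3(BJ)/def2-SVP in the gas phase. Beside it stands a barrier of 30.4 kcal/mol in electronic energy above the complex of the two partners at ωB97M-V/def2-TZVP//B3LYP-D3(BJ)/def2-SVP in the gas phase.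

The pairs to watch on the way to the ring are C3 with C1 and O6 with C7. At 52% of the stretch of the path in which the bonds change, the electronic energy at B3LYP-D3(BJ)/def2-SVP in the gas phase is 18.2 kcal/mol above the complex of the two partners, with C3-C1 at 2.08 Å (bond order 0.54), O6-C7 at 1.96 Å (0.52). C3 and O6 remain the atoms to look at, each with its new partner. At 98% of that stretch the energy is -34.2 kcal/mol, with C3-C1 at 1.60 Å (bond order 0.94), O6-C7 at 1.41 Å (1.00). The path goes on beyond the point at 98% of that stretch: the energy there is still 20.7 kcal/mol above the minimum at the product end of the path. The step as drawn has a -54.9 kcal/mol reaction energy in electronic energy between the minima at the two ends of the path at B3LYP-D3(BJ)/def2-SVP in the gas phase. The def2-SVP basis is too small for the bonds of oxidised sulfur. B3LYP-D3(BJ)/def2-SVP puts this step's reaction energy too low: on the same geometries ωB97M-V/def2-TZVP gives -49.1 kcal/mol.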